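The forecaster could see two drawn molecules, the product, and the bonds that change. It could see no energy, no distance and no bond order of any kind.

What do the structures show? In the reaction `C[CH:7]([C:5](O)=[O:4])[NH:3]N.[OH2:8]>>C[CH:7]([OH:8])[C:5](O)([OH:4])[NH:3]N`, partner A is `C[CH:7]([NH:3]N)[C:5](=[O:4])O`, which bears N3, O4, C5 and C7, and partner B is `[OH2:8]`, which bears O8 and H8. N3 is bonded to C7, and C7 is bonded to the carboxyl carbon C5. In the product N3 sits on C5, and C7 carries the hydroxyl group built on O8. Accordingly C7-N3 breaks and C5-N3 forms. C7-O8 forms as well. O8-H8 breaks, O4-H8 forms, and C5-O4 drops to a single bond. The reacting atoms form a ring of six atoms at the transition state.

How high would the climb be? The forecaster reasoned that nothing in the structures prepares such a motion. It pictured the nitrogen bridging the two carbons while it still carries a further amino group, and it thought that this would be costly. The water molecule would at once have to reach the carbon it attacks and the oxygen it protonates. The forecaster thought that the hydroxyl group on the carboxyl carbon could give some help there, and it judged that the alpha carbon would get no like support. A barrier above that of ordinary nucleophilic additions was therefore expected.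

Where on the path would the saddle point sit? The forecaster argued that the bonds given up and the bonds won should roughly balance, so the overall energy change should lean neither way. The transition state was therefore expected in the middle of the path.

How long would the forming bonds be there? Both should be partly made, the forecaster thought. It reasoned that a shift of nitrogen within one molecule should be geometrically easier than an attack of water from outside, so the new bond to nitrogen was expected to be the shorter of the two.

Now to the calculation, and to the geometry of the saddle point. The optimised structure has a C5-N3 distance of 1.52 Å at the transition state, against a C5-N3 distance of 1.44 Å at the product end of the path. The blind forecast of 1.97 Å for C5-N3 at the transition state is 0.45 Å longer than the calculated value.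

The other new bond to carbon comes next. The water oxygen stands at a C7-O8 distance of 2.09 Å. On this length, the forecast of 2.08 Å for C7-O8 is 0.01 Å shorter than the calculated value and counts as a hit.

The bond that N3 leaves shows a C7-N3 distance of 2.07 Å, and the proton still has an O8-H8 distance of 1.03 Å.

What does the climb cost? A convention is needed: energies are given in electronic energy at ωB97M-V/def2-TZVP//B3LYP-D3(BJ)/def2-SVP in the gas phase, unless something else is named, and a barrier is counted from the separated molecules. The calculation finds a barrier in electronic energy above the separated molecules at ωB97M-V/def2-TZVP//B3LYP-D3(BJ)/def2-SVP in the gas phase that comes to 53.0 kcal/mol. The blind forecast of 58.0 kcal/mol for the barrier in electronic energy above the separated molecules at ωB97M-V/def2-TZVP//B3LYP-D3(BJ)/def2-SVP in the gas phase lies 5.0 kcal/mol over the calculated value.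

How far have the bonds come at that point? For the measures used, the charges are IAO charges and the bond orders are of Wiberg's kind, in the IAO basis, at B3LYP-D3(BJ)/def2-SVP. Of the migrating nitrogen's two bonds, C5-N3 has covered 78% of the way to its product bond order at the transition state, and C7-N3 has covered 65% of the way to its product bond order. On the side of the water molecule, C7-O8 has covered 30% of the way to its product bond order, while O8-H8 has covered 18% of the way to its product bond order. Over the whole set, the several forming and breaking bonds have made 42% of their change in bond order on average. As to the place of the saddle point on the path, the blind forecast that the transition state would be central holds: this is a central transition state.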